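What sits on and next to the reacting atoms can be read from the drawn reaction: `[H]/N=C/[N:4]([CH:7]=[O:3])[CH3:8]>>[H]/N=C/[N:4]=[CH:7]/[O:3][CH3:8]`. In this step, as in every member of its class, a carbon-oxygen bond forms, a carbon-nitrogen bond breaks, a carbon-nitrogen single bond becomes a double bond and a carbon-oxygen double bond becomes a single bond; the members are steps that start from one molecule, all from two public data sets and recomputed here. For the class it counts which bonds change and which of them share an atom, nothing else in the molecule; no member has more than 10 non-hydrogen atoms.

What is the reactant? It is one open-chain molecule with N4 at its centre, a nitrogen bearing three carbon groups: the methyl group C8, the formyl group C7 with its one hydrogen and its double-bonded oxygen O3, and an imine unit. That unit is joined to N4 through a carbon with one hydrogen, and it ends in a nitrogen with one hydrogen.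

Which bonds change, and between which atoms? C8-N4 breaks and C8-O3 forms, and the methyl group passes from the nitrogen to the oxygen of the formyl group. N4-C7 rises to a double bond and C7-O3 drops to a single bond. At the saddle point the reacting atoms C8, N4, C7 and O3 form a ring of four atoms.

What is new in the product? O3 now bears the methyl group and links it to C7 as a methoxy group, and N4 now bears two carbon neighbours, with a double bond to C7.

Counted from the minimum at the reactant end of the path: electronic energies, gas phase, geometries from B3LYP-D3(BJ)/def2-SVP throughout. This step's barrier is 75.5 kcal/mol at B3LYP/def2-SVP and 75.7 kcal/mol at B3LYP-D3(BJ)/def2-SVP: it moves by +0.2 kcal/mol. Of its class 122 steps are computed alike: for them that move has a median of +0.3 kcal/mol, and eight of ten lie between -0.5 kcal/mol and +1.0 kcal/mol: this step lies inside that span. A small median move, +0.3 kcal/mol: the allowance is what to mind; for a next step computed alike expect the barrier at B3LYP-D3(BJ)/def2-SVP within 0.8 kcal/mol of its barrier at B3LYP/def2-SVP plus the class's median: of the steps counted, eight of ten or more bear that out. This step's own barriers, 75.5 kcal/mol at B3LYP/def2-SVP and 75.7 kcal/mol at B3LYP-D3(BJ)/def2-SVP, differ by 0.2 kcal/mol; the class's median added gives a sum of 75.8 kcal/mol, 0.1 kcal/mol away: within the allowance. This step belongs to the 122 steps counted.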